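One group is swapped between the two reactions: the carbonyl partner carries a trifluoromethyl group in one and a methyl group in the other, `[O:7]=[CH:1]C(F)(F)F` against `C[CH:1]=[O:7]`. The diene `N#C[C:8]1=[CH:6][CH:9]=[CH:4]C1` is the same in both. The swapped group sits directly on C1, the carbonyl carbon, and C1 is an atom that gains a bond in this reaction. C8 bonds to C1 and C4 bonds to O7, and the reacting atoms form a ring of six atoms in an exo transition state. C8 carries the cyano group, and in the product C8 and C1 are neighbours, each with its own substituent.

What does the swap on C1 do to the height of the barrier? Does it touch both new bonds, or one of them? What charge sits on the atom that holds the group? The level is ωB97M-V/def2-TZVP//B3LYP-D3(BJ)/def2-SVP in the gas phase and the energies are given in electronic energy, unless something else is named; a barrier is counted from the separated molecules. From the methyl member to the trifluoromethyl member the barrier in electronic energy above the separated molecules at ωB97M-V/def2-TZVP//B3LYP-D3(BJ)/def2-SVP in the gas phase goes down by 5.0 kcal/mol, from 23.0 kcal/mol to 18.0 kcal/mol.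

Now to the two transition states, one bond at a time. By bond order is meant the Wiberg bond order in the IAO basis, by charge the IAO charge, at B3LYP-D3(BJ)/def2-SVP. Begin at C1 with its new bond C8-C1, and take in the charges on C4 and O7 alongside. The two members are about the same in the share of its change in bond order that C8-C1 has made, the charge on C4 and the charge on O7, all at the transition state.

The other new bond, C4-O7, forms at O7, the atom next to C1. The share of its change in bond order that C4-O7 has made at the transition state of the trifluoromethyl member, 41%, is smaller than that at the transition state of the methyl member, 48%. How do the two new bonds stand against each other in the methyl member? C8-C1 and C4-O7 are about equally far along at the transition state of the methyl member.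

Back to C1, the atom that holds the group. The charge on C1 at the transition state of the methyl member, 0.17 e, is more positive than that at the transition state of the trifluoromethyl member, 0.10 e. Where on the path do the two saddle points sit? The transition state is central in both members.

Where does each reaction end? In both products C6-C9 rises to a double bond, while C8-C6, C9-C4 and C1-O7 each drop to a single bond. The reaction energy in electronic energy between the separate, relaxed molecules of the two sides at ωB97M-V/def2-TZVP//B3LYP-D3(BJ)/def2-SVP in the gas phase for the methyl member, -8.3 kcal/mol, is higher than that for the trifluoromethyl member, -14.2 kcal/mol.

One more look at the two barriers, this time from the method that produced the structures. The barrier in electronic energy above the separated molecules at B3LYP-D3(BJ)/def2-SVP in the gas phase for the trifluoromethyl member, 13.9 kcal/mol, is lower than that for the methyl member, 20.3 kcal/mol.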